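Reading the step off its drawing: `C(=C\C(=O)c1[c:7]([O-:4])c(CC=C)c2occc2c1OC)/c1ccccc1.[CH3:2][Br:1]>>[CH3:2][O:4][c:7]1c(c(c2c(c1CC=C)occ2)OC)C(=O)/C=C/c1ccccc1.[Br-:1]`. O4 carries the formal negative charge and is bonded to the ring carbon C7. One neighbour of C7 bears the allyl group; the other bears the ketone, whose carbonyl carbon is joined to a trans alkene that ends in a phenyl ring. The ring carbon next to the ketone-bearing one holds a methoxy group, and a furan ring is fused onto the benzene ring. C2 is a methyl carbon bonded to Br1. Comparing the two sides, O4-C2 forms and C2-Br1 breaks, and Br1 appears as bromide.

In kind, the step is a substitution of halide by an aryloxide.

How high is the barrier of this step? And what happens to that figure when the kind of energy or the zero of the count is changed?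

Both energies and geometries were computed with a neural network potential named OrbMol v2. One convention for everything below: gas-phase electronic energy is meant, counted from the separate molecules, unless said otherwise. This step has a barrier that comes to 2.5 kcal/mol above the separated molecules, in electronic energy. The path started from a single initial conformer.

Now the kind of energy. Treating low modes after Grimme means giving each vibration an entropy that lies between that of a harmonic oscillator and that of a free rotor, nearer the rotor the softer the vibration, while zero-point energy and enthalpy remain harmonic. With that treatment, free energy (Grimme's treatment of low modes, 298 K, 1 atm) instead of electronic energy raises the barrier from the isolated molecules by 13.6 kcal/mol. The step then has a barrier that comes to 16.1 kcal/mol above the isolated molecules, in free energy.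

Now the other zero. What if the count begins at the pair that the two partners form? From the partners' complex the electronic barrier is 10.3 kcal/mol higher than from the separate molecules. That makes a barrier that comes to 12.8 kcal/mol above the two partners' complex, in electronic energy. The free-energy counterpart is a barrier that comes to 14.6 kcal/mol above the complex of both partners, in free energy. The potential aims to copy ωB97M-V in def2-TZVPD.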